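`N#Cc1cccc(-[c:8]2[n:11][n:5][cH:9][n:6][n:4]2)c1.C[C:3]#[CH:1]>>C[C:3]1=[CH:1][C@@H:9]2[N:5]=[N:11][C@@:8]1(c1cccc(C#N)c1)[N:4]=[N:6]2`

`N#Cc1cccc(-[c:8]2[n:11][n:5][cH:9][n:6][n:4]2)c1.CO[C:3]#[CH:1]>>CO[C:3]1=[CH:1][C@H:9]2[N:5]=[N:11][C@:8]1(c1cccc(C#N)c1)[N:4]=[N:6]2`

Each of the two reactions drawn here, read from left to right, is a Diels-Alder reaction of an azine with an alkyne.

The single change between the two structures is the group on C3: the methyl member carries a methyl group there, and the methoxy member carries a methoxy group, bound through its oxygen. C3 is one of the two alkyne carbons and gains a bond in the reaction, which places the varied group directly on a reacting atom. The other alkyne carbon, C1, is terminal and bears a hydrogen.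

The azine partner is the same molecule in both reactions, a tetrazine. Its ring has six atoms, four of them nitrogen and two carbon. Around the ring run C8, N11, N5, C9, N6 and N4. C8 carries a phenyl ring with a cyano group in the meta position, and C9 bears a hydrogen.

In both members, two bonds form, C8-C3 and C9-C1, and no bond breaks outright. C3-C1 drops from the triple bond of the alkyne to a double bond. C8-N4, C8-N11, N6-C9 and N5-C9 drop to a single bond, and N4-N6 and N11-N5 rise to a double bond.

Each product is bicyclic, with C8 and C9 as bridgeheads linked by three bridges of two atoms each: C3-C1, N11-N5 and N4-N6. The phenyl ring stays on C8, and the methyl or methoxy group stays on C3.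

Electronic energy and the gas phase apply to every barrier here; the zero of both barriers is the separated molecules; one set of geometries, from B3LYP-D3(BJ)/def2-SVP, serves both levels; two barriers that lie 1.0 kcal/mol or less apart count as too close to call.

At M06-2X/def2-TZVP the barrier is 17.4 kcal/mol for the methyl member and 16.3 kcal/mol for the methoxy member; the gap is 1.1 kcal/mol, and the lower barrier is the methoxy member's.

At ωB97M-V/def2-TZVP one finds a barrier of 17.3 kcal/mol for the methyl member and of 15.8 kcal/mol for the methoxy member; the gap is 1.5 kcal/mol, and the lower barrier is the methoxy member's.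

Going from M06-2X/def2-TZVP to ωB97M-V/def2-TZVP, the barrier of the methyl member moves by -0.1 kcal/mol, that of the methoxy member by -0.5 kcal/mol; the gap between the two, counted as the methoxy member's barrier less the methyl member's, changes from -1.1 kcal/mol to -1.5 kcal/mol, by 0.4 kcal/mol.

For the 150 pairs counted in this class, which 119 reactions make up, a single barrier moves by a median of 0.3 kcal/mol, the gap of a pair by a median of 0.4 kcal/mol, signs left aside; eight of ten gaps stay within 0.7 kcal/mol; 62 of the pairs have a gap that is called at M06-2X/def2-TZVP: at ωB97M-V/def2-TZVP the order is kept in 49 of these, turned round in none and too close to call in 13; this pair is one of those counted.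

For a further pair of this class, the estimate of the gap at ωB97M-V/def2-TZVP is the gap at M06-2X/def2-TZVP, to within 0.7 kcal/mol in eight cases of ten; a barrier's own median move, 0.3 kcal/mol, does not exceed a gap's 0.4 kcal/mol; the 0.7 kcal/mol comes from the spread of the gaps' moves and says nothing of the error of either level.

This pair's own move of the gap, 0.4 kcal/mol, lies within the 0.7 kcal/mol that covers eight cases of ten; and the order stands: the lower barrier is the methoxy member's at M06-2X/def2-TZVP and at ωB97M-V/def2-TZVP.

How often such an estimate holds was counted on some computed cases of the class; for further cases it may hold less often.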